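`[Pd+:1]<-1(<-[P:5](CC[P:4]1(C(C)C)C(C)C)(C(C)C)C(C)C)[C@H:6]([CH2:3]c1c(Cl)c(c(-c2ccc(cc2)S(C)(=O)=O)[nH]1)-c1ccc(F)cc1)C(=O)OC`

Our organic partner is a pyrrole whose ring carries chlorine, a para-fluorophenyl group and a para-methylsulfonylphenyl group; its remaining ring carbon, next to the ring nitrogen, holds C3, and C3 is bonded to C6, which bears a methyl ester and sits on Pd1. We put the whole step on the board: `[Pd+:1]<-1(<-[P:5](CC[P:4]1(C(C)C)C(C)C)(C(C)C)C(C)C)[C@H:6]([CH2:3]c1c(Cl)c(c(-c2ccc(cc2)S(C)(=O)=O)[nH]1)-c1ccc(F)cc1)C(=O)OC>>[PdH+:1]<-1<-2(<-[CH:6](C(OC)=O)=[CH:3]2c2[nH]c(c(-c3ccc(cc3)F)c2Cl)-c2ccc(cc2)S(C)(=O)=O)<-[P:5](CC[P:4]1(C(C)C)C(C)C)(C(C)C)C(C)C`. What happens here is the loss of a beta hydrogen from a cationic palladium alkyl to the metal. In the starting complex Pd1 carries bis(diisopropylphosphino)ethane. P4 and P5 each carry a pair of isopropyl groups, and an ethane bridge joins them into a chelate ring through Pd1. By the drawing, Pd1-H3 forms, and C3-H3 breaks; C3 joins Pd1 as part of the bound alkene. Both energies and geometries were taken from a neural network potential, OrbMol v2.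

The drawing leaves us some questions. Where does H3 sit before it moves? At the start H3 and C3 are held by Pd1 in an agostic contact that is not drawn. What stands opposite what on Pd1? On Pd1, C6 lies opposite P5 at the start and the former H3 opposite P4 at the end; forms with the ligands rearranged were not computed. How do the ester and the pyrrole lie across the new alkene? The bound alkene ends with its two groups on opposite sides of the double bond. What does the complex carry overall? The whole carries one positive charge in all, and no counterion was included.

Now we walk the three points, starting with the moving hydrogen. In the first minimum C3-H3 is 1.20 Å, at the saddle point 1.66 Å, and Pd1-H3 moves from 1.60 Å at the saddle to 1.57 Å in the second minimum. Next we follow the carbons on the metal. Pd1-C3 goes from 2.28 Å in the first minimum to 2.26 Å in the transition state. In the first minimum Pd1-C6 is 2.08 Å, at the saddle point 2.17 Å, in the second minimum 2.31 Å. Between those carbons, we read the link itself. C6-C3 measures 1.42 Å in the transition state, against 1.49 Å in the first minimum and 1.37 Å in the second minimum. Then we turn to the two phosphorus atoms. Pd1-P4 moves from 2.26 Å through 2.33 Å at the transition state to 2.37 Å, and Pd1-P5 is 2.32 Å in the first minimum, 2.27 Å at the saddle and 2.23 Å in the second minimum.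

We come to the energies. OrbMol v2 aims to copy ωB97M-V/def2-TZVPD; a small network trained at that level on like steps corrected the electronic energies. We put every point on one scale. Values are gas-phase electronic energy, counted from the starting form. Our path climbs to a saddle point 2.8 kcal/mol above the start. The barrier rests on a single starting conformer. The second minimum sits 1.7 kcal/mol below the first. With both barriers on the board, in one direction, forward or back, the barrier is near the error of the method. We add a note beside them: the electronic energies contain no zero-point energy, and a hydrogen moves in this step. Just this one step of the cycle was computed.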